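`C[S@:1](=[O:8])[C@@:3](C)(CC1CCC1)[CH3:2]`

In `C[S@](=O)C(C)(C)CC1CCC1` the sulfur S1 carries a methyl group and the oxygen O8, and its remaining bond runs to C3. Three carbon groups stand on C3: a methyl group, a cyclobutylmethyl group and the methyl carbon C2, which holds the hydrogen H2. The cyclobutane ring has four carbons, and none of its bonds appears among those that change. The step as drawn is `C[S@:1](=[O:8])[C@@:3](C)(CC1CCC1)[CH3:2]>>C[S:1][OH:8].C[C:3](CC1CCC1)=[CH2:2]`.

As drawn, from left to right, this step is a sulfoxide syn elimination.

One bond forms and two break: H2-O8 forms, while H2-C2 and C3-S1 break. In `C[S:1][OH:8]` the sulfur keeps its methyl group and O8, S1-O8 drops to a single bond, and O8 now carries the former H2. In `[CH2:2]=[C:3](C)CC1CCC1` C2-C3 rises to a double bond, and C3 keeps its methyl and cyclobutylmethyl groups.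

The forecaster reasoned that the fully substituted C3 would weaken the carbon-sulfur bond and bring the barrier down. The forecaster expected the carbon-hydrogen bond to be stretched at the transition state but unbroken, and it expected the forming oxygen-hydrogen bond to be still long.

Charges are IAO charges and bond orders are Wiberg bond orders in the IAO basis, at B3LYP-D3(BJ)/def2-SVP.

The forecaster reasoned that H2 would be pulled from C2 before O8 had captured it, and it judged that H2-C2 should be further along than H2-O8.

Where, then, does the hydrogen stand between its two partners? The optimised saddle point has lengths of 1.30 Å for H2-O8 and 1.31 Å for H2-C2 and 2.52 Å for C3-S1 at the transition state. The two breaking bonds begin from H2-C2 measuring 1.10 Å at the reactant end of the path and C3-S1 measuring 1.91 Å. The new bond settles at H2-O8 measuring 0.98 Å at the product end of the path. For the oxygen side, the blind forecast of 1.30 Å for H2-O8 at the transition state turned out exactly right, which counts as a hit. The forecast of 1.35 Å for H2-C2 turned out 0.04 Å too long, which counts as a hit.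

Bond orders give a second view of the same structure, which has H2-O8 with a bond order of 0.39, H2-C2 with a bond order of 0.50 and C3-S1 with a bond order of 0.34. The pair of carbons that ends up doubly bonded shows C2-C3 with a bond order of 1.34. How far has each bond travelled? H2-O8 has made 47% of its change in bond order, and H2-C2 has made 49% of its change in bond order. C3-S1 has made 57% of its change in bond order. Along the path H2-C2 and H2-O8 change together. The blind forecast that H2-C2 would be further along than H2-O8 at the transition state does not hold: H2-C2 and H2-O8 are about equally far along at the transition state.

How do the charges on sulfur and oxygen compare between the two points? The sulfur atom has a charge of 1.00 e on S1 at the reactant end of the path and a charge of 0.58 e on S1 at the transition state. The oxygen atom has a charge of -0.88 e on O8 at the reactant end of the path and a charge of -0.70 e on O8 at the transition state.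

Where does this structure lie between reactant and product? On average the three forming and breaking bonds stand at 51% of their change in bond order, and the saddle point is central. The path runs in one stage.

The remaining questions concern energy. The level is ωB97M-V/def2-TZVP//B3LYP-D3(BJ)/def2-SVP in the gas phase, the energies are given in free energy (low modes after Grimme, 1 atm) and a barrier is counted from the minimum at the reactant end of the path, unless something else is named. The climb to the saddle point comes out as a barrier of 30.4 kcal/mol at ωB97M-V/def2-TZVP//B3LYP-D3(BJ)/def2-SVP in the gas phase, in free energy (low modes after Grimme, 1 atm), above the minimum at the reactant end of the path. The blind forecast of 27.0 kcal/mol for the barrier in free energy (low modes after Grimme, 1 atm) above the minimum at the reactant end of the path at ωB97M-V/def2-TZVP//B3LYP-D3(BJ)/def2-SVP in the gas phase turned out 3.4 kcal/mol too low. The step closes with a reaction energy of 7.8 kcal/mol at ωB97M-V/def2-TZVP//B3LYP-D3(BJ)/def2-SVP in the gas phase, in free energy (low modes after Grimme, 1 atm), between the minima at the two ends of the path.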